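`CS[C:3](=[S:9])[O:2][CH2:6][CH2:5]C(C)(C)C>>CS[C:3]([SH:9])=[O:2].CC(C)(C)[CH:5]=[CH2:6]`

On the reactant side there is one molecule: a carbon bearing a methylthio group, a double-bonded sulfur and an oxygen, and that oxygen carries a two-carbon chain ending in a tert-butyl group. The drawing turns it into a thiol-bearing carbonyl fragment and an alkene. H5-S9 forms, while H5-C5 and C6-O2 break. The reacting atoms form a ring of six atoms at the transition state. For the alkene and the sulfur fragment, at the product end of the path the product molecules lie side by side in one complex.

In the order reactant end of the path, transition state, product end, the bonds that change have these Wiberg orders (IAO basis, at B3LYP-D3(BJ)/def2-SVP): H5-S9 0.00, 0.33, 0.93; H5-C5 0.94, 0.56, 0.01; C6-O2 0.89, 0.29, 0.00; C5-C6 1.01, 1.36, 1.94; O2-C3 1.15, 1.55, 1.79; C3-S9 1.62, 1.27, 1.04.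

C6-O2 ties the methylene end of the chain to the oxygen, and H5-S9 joins the hydrogen of the neighbouring carbon to the thiocarbonyl sulfur; of the bonds that form or break, C6-O2, which breaks, has come furthest at the transition state, 68% of its change in bond order, and H5-S9, which forms, least, 35%.

The transition state has a single imaginary frequency of 492i cm-1; of the stretching of the three forming and breaking bonds in that mode H5-S9 makes up the largest share, 47%.

In e, and once more in the order reactant end of the path, transition state, product end, the named atoms bear these IAO charges, at B3LYP-D3(BJ)/def2-SVP: H5 0.13, 0.17, 0.12; C5 -0.24, -0.25, -0.11; C6 -0.04, -0.07, -0.32; O2 -0.30, -0.41, -0.40; C3 0.00, 0.09, 0.14; S9 -0.20, -0.21, -0.03.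

O2 is the oxygen that sits between the chain carbon C6 and the central carbon C3, and it ends as the carbonyl oxygen of the sulfur fragment; on the way to the transition state O2 has become more negative by 0.11 e: the largest such shift among the named atoms.

Most of the shift in charge on the named atoms comes after the transition state.

Reactant end of the path, transition state, product end: in that order, the sum of the Wiberg orders of the changing bonds that end at one atom: O2 (C6-O2 and O2-C3): 2.04, 1.84, 1.79, the transition state's neither the lowest nor the highest of the three by as much as 0.10.

For the cleavage of the chain from the oxygen with the hydrogen passing to sulfur, the calculation gives a 45.3 kcal/mol barrier in electronic energy above the reactant at its lowest located minimum at ωB97M-V/def2-TZVP//B3LYP-D3(BJ)/def2-SVP in the gas phase.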